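How far along its path does the saddle point of this step lie, and does the step stand where the others of its class stand?

Let us take it slowly and start with the drawing: `[BH3-:9][NH3+:5].COC[C:8](c1ccco1)=[O:6]>>[BH2:9][NH2:5].COC[C@H:8](c1ccco1)[OH:6]`. On the left are two molecules. The first is ammonia borane: B9 and N5 are joined by a single bond, B9 carries three hydrogens and a formal negative charge, and N5 carries three hydrogens and a formal positive charge. One hydrogen on each of these atoms is given a name here, H9 on B9 and H5 on N5. The unnamed hydrogens stay in place across the arrow, so B9 and N5 each keep two.

The second molecule is a ketone. Its carbonyl carbon C8 is double-bonded to O6 and bears two other groups. One is a furan ring, attached directly to C8 through the ring carbon next to the ring oxygen. The other is a methoxymethyl group, attached to C8 through its methylene carbon, so an ether oxygen stands one carbon away from C8. O6 bears nothing beyond C8. The furan is a five-membered ring of four carbons and one oxygen.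

The step drawn here, read from left to right, is a transfer of two hydrogens from an amine borane to a carbonyl group.

Now follow the named atoms across the arrow. On the boron side, B9-H9 breaks and H9-C8 forms, so H9 ends up on the carbonyl carbon. On the nitrogen side, H5-N5 breaks and H5-O6 forms, so H5 ends up on the carbonyl oxygen, which becomes a hydroxyl group. That makes two bonds that form and two that break, all in the same step. C8-O6 drops to a single bond.

On the right, C8 bears four different groups: the former H9, the hydroxyl group, the furan ring and the methoxymethyl group. The alcohol is drawn with one configuration at that centre. The furan ring and the methoxymethyl group appear on the right as they did on the left. The second product keeps B9 and N5 bonded to each other, each with two hydrogens, and it is drawn with no formal charges. The calculation followed the path from the saddle point down to both ends, and the four forming and breaking bonds are the ones to watch along it.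

Energies are electronic, at B3LYP-D3(BJ)/def2-SVP in the gas phase, counted from the complex of the two partners; how far a bond has come means the share made of its change in Wiberg bond order between the path's two ends. The barrier comes to 16.5 kcal/mol, the reaction energy to -9.9 kcal/mol. At the saddle point H5-O6 measures 1.34 Å (bond order 0.32), H9-C8 measures 1.37 Å (bond order 0.43), H5-N5 measures 1.17 Å (bond order 0.58) and B9-H9 measures 1.38 Å (bond order 0.48). There the four forming and breaking bonds have come 43% of their way on the mean; in its class, 235 steps computed alike, the median is 38% and eight of ten lie between 34% and 40%: this step lies over the upper end of that span. Halved at the median of their reaction energies, -17.5 kcal/mol, these steps show a median of 36% at the saddle points of the more downhill half and of 39% in the other half: in this class the bonds have come less far at the saddle points of the more downhill steps; this step is of the less downhill half. Three classes computed alike, in the order of their median reaction energies, each with that median and with the median of how far the bonds have come at its saddle points: a Diels-Alder reaction with an alkyne as the dienophile, 78 steps: -54.9 kcal/mol, 29%; this step's class, 235 steps: -17.5 kcal/mol, 38%; a Nazarov cyclisation, 147 steps: -5.0 kcal/mol, 41%. A next step of this step's class has 4 points to allow for around the class's median: eight of ten or more of its steps keep within that; less far the more downhill that next step is.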